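What sits at the reacting atoms of `N#Cc1ccc(/[C:4]([CH:11]=[CH2:1])=[CH:8]/[CH:9]=[CH:7]\[CH3:5])cc1>>N#Cc1ccc([C:4](=[CH:11]/[CH3:1])/[CH:8]=[CH:9]\[CH:7]=[CH2:5])cc1`? C5 is a methyl carbon at one end of an open chain of seven carbons, and it bears H5 and two further hydrogens. C1 is the terminal methylene carbon at the other end of that chain, with C11 as its neighbour. The one substituent on the chain stands on C4, two bonds from C1: a benzene ring that carries a cyano group at the position opposite C4. The step drawn here, read from left to right, is a [1,7]-sigmatropic hydrogen shift.

How is the chain laid out in the reactant? From C5 it runs through C7, C9, C8, C4 and C11 to C1. Three double bonds stand in it, C7-C9, C8-C4 and C11-C1, separated by the single bonds C9-C8 and C4-C11, while C5-C7 is the single bond to the methyl carbon. As drawn, C5 and C8 lie cis across C7-C9, and C9 and C11 lie cis across C8-C4.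

Which bonds change? The H5-C5 bond breaks and the H5-C1 bond forms, so H5 passes from one end of the chain to the other. C5-C7, C9-C8 and C4-C11 each rise to a double bond. C7-C9, C8-C4 and C11-C1 each drop to a single bond.

What is new in the product? C5 is now a terminal methylene carbon, and C1 is a methyl carbon bearing the former H5 and two other hydrogens. C4 bears the benzene ring and has C11 as its double-bond partner. The drawn product places C1 and C8 cis across C4-C11, and C4 and C7 cis across C9-C8.

Both barriers are electronic energies in the gas phase, counted from the reactant at its lowest located minimum, on geometries from B3LYP-D3(BJ)/def2-SVP. The barrier of this step: 21.7 kcal/mol at B3LYP-D3(BJ)/def2-SVP; 27.7 kcal/mol at ωB97M-V/def2-TZVP; the move, +6.0 kcal/mol. That move has a median of +6.5 kcal/mol in its class (151 steps computed alike) and runs from +5.7 kcal/mol to +7.3 kcal/mol in eight of ten: this step lies inside that span. The barrier at B3LYP-D3(BJ)/def2-SVP with the class's median added came within 0.8 kcal/mol of the barrier at ωB97M-V/def2-TZVP in eight of ten or more of these steps: allow for as much on a next step of the class. For this step the sum is 28.2 kcal/mol and the barrier at ωB97M-V/def2-TZVP 27.7 kcal/mol: 0.5 kcal/mol apart, within the allowance.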